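Take a look at this step with me: `C1(=C\c2c([c:2](O)[cH:3][cH:4][cH:9]2)N2CCCC2)/OC(=O)c2cc(OC)c(cc12)OC.F[C:7](F)F>>c12cc(OC)c(OC)cc1C(O/C2=C/C1C(=[C:2]([C@H:3]([C:7](F)(F)F)[CH:4][CH:9]=1)O)N1CCCC1)=O`. What comes to mind first? The forecaster thought of a strongly electrophilic radical meeting a ring rich in electrons. As drawn, the step is an attack of a small carbon radical at a carbon of a six-membered aromatic ring. You can read the essentials off the drawing. C2 bears the hydroxyl group, C3 next to it bears a hydrogen, and the one bond drawn as forming is C3-C7. No bond is drawn as breaking.

How high should the barrier be? The forecaster reasoned that the hydroxyl group would donate directly into C3. It expected the pyrrolidine nitrogen to add further donation. It also expected the spin to spread over the ring and into the side chain, and that spread should lower the barrier further. Charge transfer from the ring to the radical should help too. The forecaster argued that the step should release much energy, and it concluded that the transition state should be early. The forming bond should then be long, and the distortion at C3 should be slight. The forecaster assumed that attraction between the radical and the large ring system would offset part of the intrinsic barrier in the gas phase. From all this the forecaster inferred one figure for the barrier and one for the forming bond at the saddle point.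

Now turn to the calculation. The source of both energies and geometries is a neural network potential, OrbMol v2. For everything below, gas-phase electronic energy is meant, measured from the separated molecules.

What does the new bond look like? The saddle point shows C3-C7 measuring 2.23 Å in the transition state. The forecast of 2.35 Å for C3-C7 proved 0.12 Å too long. In the adduct you then find C3-C7 at 1.53 Å at the path's product end.

What about the ring bonds on either side of C3? The computation yields C4-C3 at 1.39 Å at the reactant end of the path and a C3-C2 distance of 1.39 Å in the path's first minimum. Beside them stand a C4-C3 distance of 1.41 Å at the saddle point and a C3-C2 distance of 1.40 Å in the transition structure, and then a C4-C3 distance of 1.50 Å at the product end of the path and a C3-C2 distance of 1.50 Å at the end of the path.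

The product is drawn with a single bond between C9 and C4, though another resonance form makes it double. For that bond, the optimised structures have C9-C4 of length 1.38 Å at the path's start, a C9-C4 distance of 1.37 Å at the transition state and a C9-C4 distance of 1.34 Å at the path's end.

And the energies? For the step as a whole, you have a reaction energy that comes to -28.8 kcal/mol between the separated, relaxed molecules of both sides. For the climb to the saddle point, the calculation arrives at a barrier that comes to 3.9 kcal/mol. The blind guess of 1.2 kcal/mol for the barrier lay 2.7 kcal/mol too low. One initial conformer lies behind the barrier. The potential approximates ωB97M-V in def2-TZVPD. To agree with DFT on steps of this kind, the energy of the separated reactants was raised by four tenths of a kcal/mol.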